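Begin with what the forecaster could see, and what it could not. In front of it lay the two structures, the bonds that change, the level and the medium; it had no energy, no length and no bond order from the calculation. You are in the same seat now. Look at the step as drawn: `C[C:7]1(C)[CH:3]=[CH:1][C:4](c2c(F)c(F)c(F)c(F)c2F)=[CH:5][S:2]1>>C[C:7](C)=[CH:3]/[CH:1]=[C:4](/c1c(F)c(F)c(F)c(F)c1F)[CH:5]=[S:2]`.

Read the left side with me. What is the ring? Six atoms: S2, C7, C3, C1, C4 and C5. C7 is the saturated ring carbon and carries two methyl groups, C4 carries a pentafluorophenyl group, and the ring double bonds are C3-C1 and C4-C5. What do you see on the right side? The ring is gone. S2-C7 breaks. C7-C3, C1-C4 and S2-C5 each rise to a double bond, while C3-C1 and C4-C5 each drop to a single bond. The step drawn here, read from left to right, is a six-electron ring opening of a 2H-thiopyran, in which the bond from sulfur to the saturated ring carbon breaks, to an open-chain thiocarbonyl compound with a cis middle double bond.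

What can you reason from the drawing alone? The forecaster reasoned that the product would hold a weak, poorly stabilised carbon-sulfur double bond at its sulfur end. It concluded that the opening should be clearly endothermic. From there it expected a late transition state that would resemble the open chain. It judged that the barrier would come from a balance between the weak carbon-sulfur single bond and the unfavourable thiocarbonyl product. It argued that the two methyl groups on C7 should ease the break. It judged that the pentafluorophenyl group would have a modest effect on the barrier because the group was attached to neither reacting atom. It thought of sulfur bonds as long and soft, so it expected S2-C7 to be strongly stretched at the transition state.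

Now leave the drawing and turn to the calculation. One convention comes ahead of any energy: unless something else is named, an energy here is an electronic energy at ωB97M-V/def2-TZVP on geometries from B3LYP-D3(BJ)/def2-SVP in the gas phase, and a barrier is counted from the reactant at its lowest located minimum. Where does the open chain lie relative to the ring? The calculation gives a reaction energy in electronic energy between the separate, relaxed molecules of the two sides at ωB97M-V/def2-TZVP//B3LYP-D3(BJ)/def2-SVP in the gas phase that comes to 18.0 kcal/mol.

How high is the saddle point between the two? The climb to it is a barrier in electronic energy above the reactant at its lowest located minimum at ωB97M-V/def2-TZVP//B3LYP-D3(BJ)/def2-SVP in the gas phase that comes to 31.7 kcal/mol. The blind forecast of 31.0 kcal/mol for the barrier in electronic energy above the reactant at its lowest located minimum at ωB97M-V/def2-TZVP//B3LYP-D3(BJ)/def2-SVP in the gas phase came out 0.7 kcal/mol too low, which counts as a hit.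

Next, take the bond that breaks. The optimised ring has an S2-C7 distance of 1.86 Å at the reactant end of the path, and the saddle point has an S2-C7 distance of 2.68 Å at the transition state. The forecast of 2.35 Å for S2-C7 came out 0.33 Å too short.

What about the bonds around the ring? You need one more convention for them: the charges are IAO charges and the bond orders are of Wiberg's kind, in the IAO basis, at B3LYP-D3(BJ)/def2-SVP. The saddle point has S2-C7 with a bond order of 0.25 at the transition state, and S2-C7 has made 77% of its change in bond order. Going around the chain, you find S2-C5 with a bond order of 1.59, C7-C3 with a bond order of 1.47 and C1-C4 with a bond order of 1.40. Two further links stand at C3-C1 with a bond order of 1.37 and C4-C5 with a bond order of 1.31.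

How many stages does the change take? Along the path the bonds change in one stage.

And where does the saddle point stand along that path? The blind forecast that the transition state would be late holds: the saddle point is late.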